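`COC[C:6]1=[CH:9][C:1](=O)[C@H:3]1[Si](C)(C)C>>COC/[C:6]([CH:9]=[C:1]=O)=[CH:3]/[Si](C)(C)C`

`C[Si](C)(C)[C@@H:3]1[C:1](=O)[CH:9]=[C:6]1Br>>C[Si](C)(C)/[CH:3]=[C:6](/Br)[CH:9]=[C:1]=O`

Taken from left to right as drawn, each of the two reactions is an electrocyclic ring opening of a cyclobutenone to a vinylketene.

The single change between the two structures stands on C6: the methoxymethyl member carries a methoxymethyl group there, and the bromo member carries a bromine atom. On the left-hand side of each reaction is a cyclobutenone, a four-membered ring of C1, C3, C6 and C9, with the ketone carbon C1 between C3 and C9 and a double bond joining C9 and C6. On the right-hand side of each is an open chain, a vinylketene, with its carbons in the order C1, C9, C6, C3. The ring is gone: C1-C3 breaks, and C1 and C3 stand at the two ends of the chain. C1-C9 rises to a double bond, and C1 now carries double bonds to both C9 and its oxygen. C6-C3 rises to a double bond. C9-C6 drops to a single bond. In the methoxymethyl member the group is joined to C6 by its methylene carbon, and in the bromo member the bromine is joined to C6 directly. On each side the group sits on C6, an atom of both C6-C3 and C9-C6, and next to C3, one end of the broken bond.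

A difference of 1.0 kcal/mol or less is too close to call; above that, the lower reaction energy is the more negative or less positive one; what is compared throughout is the electronic reaction energy in the gas phase; right-hand side less left-hand side, taken between the reactant and the product, each at its lowest located minimum: that is either member's reaction energy; at neither level is a structure relaxed again: reactants and products stand as optimised at B3LYP-D3(BJ)/def2-SVP.

For the reaction energy at M06-2X/def2-TZVP the calculation returns -5.0 kcal/mol for the methoxymethyl member and -2.9 kcal/mol for the bromo member; the methoxymethyl member's reaction energy is the lower of the two, by 2.1 kcal/mol.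

The reaction energies at ωB97M-V/def2-TZVP are -2.5 kcal/mol (the methoxymethyl member) and -1.0 kcal/mol (the bromo member); the two differ by 1.5 kcal/mol, with the methoxymethyl member the lower.

Run the bromo member's reaction forwards and the methoxymethyl member's backwards, on paper: the energy of that exchange is the bromo member's reaction energy less the methoxymethyl member's.

Between M06-2X/def2-TZVP and ωB97M-V/def2-TZVP the shifts in reaction energy are +2.5 kcal/mol for the methoxymethyl member, +1.9 kcal/mol for the bromo member; the difference between the two changes by 0.6 kcal/mol, from +2.1 kcal/mol to +1.5 kcal/mol.

Within the class (350 counted pairs from 307 reactions), a reaction energy shifts by 2.4 kcal/mol in the median, a difference by 0.3 kcal/mol (sizes only); eight in ten differences change by 0.6 kcal/mol at most; of 247 pairs with a lower member at M06-2X/def2-TZVP, that member is still the lower at ωB97M-V/def2-TZVP in 229, the other one in none, and the call is too close in 18; this pair was itself counted for the class.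

Looking ahead to the next pair of this class, the difference at M06-2X/def2-TZVP is kept as the estimate at ωB97M-V/def2-TZVP, with 0.6 kcal/mol either way covering eight cases out of ten; of the 247 ranked pairs the ranking survives in 229; one reaction energy alone shifts by 2.4 kcal/mol in the median, at least double the 0.3 kcal/mol of a difference; whether either level is right in itself, these counts do not say.

Held against that rule, this pair's difference changes by 0.6 kcal/mol, within the rule's 0.6 kcal/mol; and the methoxymethyl member keeps the lower reaction energy from M06-2X/def2-TZVP to ωB97M-V/def2-TZVP.

How often such an estimate holds was counted on some computed cases of the class; for further cases it may hold less often.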